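In the step `C[CH:6]1O[C:4]1(O)[CH3:9].C[CH:7]=[CH2:1]>>C[CH:7]([CH3:1])[CH:6](C)O[C:4](O)=[CH2:9]`, two bonds have to be made, C1-H9 and C6-C7, and two have to be broken, C9-H9 and C6-C4. Read from the structures, H9 leaves the methyl carbon C9 of `C[CH:6]1O[C:4]1([CH3:9])O` and ends on C1, the terminal carbon of `[CH2:1]=[CH:7]C`. C6 gives up its link to C4 and takes up a link to C7. The three-membered ring of the reactant consists of C6, C4 and the oxygen between them. Breaking C6-C4 opens this ring, and the oxygen stays attached to both carbons in the open chain of `[CH2:9]=[C:4](O)O[CH:6](C)[CH:7](C)[CH3:1]`. C4 keeps its hydroxyl group. C4-C9 rises to a double bond. C7-C1 drops to a single bond, and C7 ends up carrying its methyl group, C1 as a second methyl group, and C6.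

The saddle point and the minima on both sides were optimised at B3LYP-D3(BJ)/def2-SVP. At the saddle point the reacting atoms C1, H9, C9, C4, C6 and C7 form a ring of six atoms. Every other level named below is a single point on those geometries.

Two questions stay open. How high does the barrier of this step come out, and how far does the number differ from level to level? And what does the dispersion term contribute to it?

Energies are given in electronic energy at B3LYP-D3(BJ)/def2-SVP in the gas phase, unless something else is named, and a barrier is counted from the separated molecules. For the optimised structures the calculation arrives at a barrier in electronic energy above the separated molecules at B3LYP-D3(BJ)/def2-SVP in the gas phase that comes to 59.6 kcal/mol. The same geometries with the dispersion term left out carry a barrier in electronic energy above the separated molecules at B3LYP/def2-SVP//B3LYP-D3(BJ)/def2-SVP in the gas phase that comes to 67.9 kcal/mol. At B3LYP-D3(BJ)/def2-SVP, in electronic energy, the D3(BJ) dispersion term lowers the barrier, counted from the separated molecules, by 8.2 kcal/mol.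

Two further levels remain, each set against the geometry's own. The first of them yields a barrier in electronic energy above the separated molecules at M06-2X/def2-TZVP//B3LYP-D3(BJ)/def2-SVP in the gas phase that comes to 67.6 kcal/mol. Set against B3LYP-D3(BJ)/def2-SVP, M06-2X/def2-TZVP//B3LYP-D3(BJ)/def2-SVP raises the barrier, counted from the separated molecules, by 8.0 kcal/mol, both in electronic energy in the gas phase. The second yields a barrier in electronic energy above the separated molecules at ωB97M-V/def2-TZVP//B3LYP-D3(BJ)/def2-SVP in the gas phase that comes to 69.1 kcal/mol. Set against B3LYP-D3(BJ)/def2-SVP, ωB97M-V/def2-TZVP//B3LYP-D3(BJ)/def2-SVP raises the barrier, counted from the separated molecules, by 9.5 kcal/mol, both in electronic energy in the gas phase.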